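`CC(=O)[C:4]#[N+:1][O-:9].CCC[CH:3]=[CH2:6]`

Let us draw the ring on the board before anything else. The reacting atoms form a ring of five at the transition state: C4, N1 and O9 from one partner, C3 and C6 from the other. The three-atom partner is `CC(=O)[C:4]#[N+:1][O-:9]`, where C4 carries the acetyl group, N1 has the formal positive charge and O9 the formal negative one. The two-atom partner is `CCC[CH:3]=[CH2:6]`, where C3 bears the propyl chain and C6 is the methylene end of the alkene. The product is `CCC[C@H:3]1[O:9][N:1]=[C:4](C(C)=O)[CH2:6]1`, a five-membered ring as drawn.

Now we go round the ring and mark what changes. C4-C6 forms. O9-C3 forms. C4-N1 drops to a double bond in the drawing, and C6-C3 drops to a single bond. Two new bonds, then, one from carbon to carbon and one from oxygen to carbon, at opposite ends of the three-atom partner.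

We write our questions beside the ring. Where on the path does the transition state lie? How high is it? Do the two new bonds close together, or one after the other?

To follow bonds along a path we need a yardstick, and here bond orders are Wiberg bond orders in the IAO basis. We need a convention for the energies as well: barriers are counted from the complex of the two partners; unless something else is named they are given in electronic energy, in the gas phase, at B3LYP-D3(BJ)/def2-SVP.

We walk from the reactant end. The place to stop is the top of the energy profile, and the things to look at there are the two gaps across the ring, the one between C4 and C6 and the one between O9 and C3. In the calculation, at 24% of the stretch of the path in which the bonds change the electronic energy at B3LYP-D3(BJ)/def2-SVP in the gas phase is 10.5 kcal/mol above the complex of the two partners, with C4-C6 at 2.21 Å (bond order 0.26), O9-C3 at 2.62 Å (0.14). As for the place of the saddle point, the transition state lies at 24% of the stretch of the path in which the bonds change.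

So much for where; now how high. For the path itself we write down a 10.5 kcal/mol barrier in electronic energy above the complex of the two partners at B3LYP-D3(BJ)/def2-SVP in the gas phase. On the same geometries, a second treatment of the energy gives a 12.7 kcal/mol barrier in electronic energy above the complex of the two partners at ωB97M-V/def2-TZVP//B3LYP-D3(BJ)/def2-SVP in the gas phase.

We move on toward the product end and keep our eyes on the same two gaps, with the energy beside them. Let us stop again where the ring is taking the outline of the product. The computed path shows that at 76% of the stretch of the path in which the bonds change the electronic energy at B3LYP-D3(BJ)/def2-SVP in the gas phase is 18.2 kcal/mol below the complex of the two partners, with C4-C6 at 1.56 Å (bond order 0.93), O9-C3 at 2.03 Å (0.60).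

That leaves the question of sequence, which we wrote down for the two new bonds. On this point, along the path C4-C6 changes before O9-C3.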